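`Fc1ccc([C:3]#[N+:2][CH2-:6])cc1.FC(F)(F)[C:9]#[N:7]>>Fc1ccc([C:3]2=[N:2][CH2:6][N:7]=[C:9]2C(F)(F)F)cc1`

`[CH:3]#[N+:2][CH2-:6].FC(F)(F)[C:9]#[N:7]>>FC(F)(F)[C:9]1=[N:7][CH2:6][N:2]=[CH:3]1`

The two reactions shown share their class: either one, taken from left to right as drawn, is a 1,3-dipolar cycloaddition of a nitrile ylide to a cyano group.

One swap separates these two: the 4-fluorophenyl member has a 4-fluorophenyl group on C3, and the hydrogen member has a hydrogen there. Left-hand side of each: two separate molecules. One is the nitrile ylide, a chain of C3, N2 and C6, with a triple bond between C3 and N2, a plus charge on N2 and a minus charge on the methylene end C6. The other is trifluoroacetonitrile, with C9 triple-bonded to N7 and a trifluoromethyl group on C9. Right-hand side of each: one uncharged molecule built on a five-membered ring. Reading round that ring, for later reference: C3, N2, C6, N7, C9, back to C3, with double bonds between C3 and N2 and between N7 and C9, and C6 as a methylene between the two nitrogens.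

Bookkeeping, the same for both members: two bonds form, C3-C9 and C6-N7. Nothing breaks outright. C9-N7 drops to a double bond, and the triple bond between C3 and N2 is a double bond on the right as well.

The changed group stands directly on C3 on both sides: on the left at the triple-bonded end of the ylide, on the right on a ring atom. C3 is one end of the new C3-C9 bond. The fluorine of the 4-fluorophenyl group is further off, on the para carbon of that aryl ring.

The level B3LYP-D3(BJ)/def2-SVP and the gas phase are common to the four reaction energies; right-hand side less left-hand side, taken between the separate, relaxed molecules of the two sides: that is either member's reaction energy; a difference of 1.0 kcal/mol or less is too close to call; above that, the lower reaction energy is the more negative or less positive one; the structures of reactants and products were optimised once, at B3LYP-D3(BJ)/def2-SVP, and their harmonic frequencies come from that level too; in the free energies the temperature is 298.15 K and each molecule is an ideal gas at 1 atm; both reactions join two molecules into one; the entropy lost with the free motion of two molecules enters only the free energy, with a plus sign.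

In electronic energy the 4-fluorophenyl member shows a reaction energy of -70.4 kcal/mol, the hydrogen member one of -70.2 kcal/mol, 0.2 kcal/mol from each other: no lower member is named.

In free energy, -51.5 kcal/mol is computed as the reaction energy of the 4-fluorophenyl member, -53.2 kcal/mol as that of the hydrogen member: the hydrogen member is lower in reaction energy by 1.7 kcal/mol.

Run the hydrogen member's reaction forwards and the 4-fluorophenyl member's backwards, on paper: the energy of that exchange is the hydrogen member's reaction energy less the 4-fluorophenyl member's.

The step from electronic energy to free energy changes the reaction energy of the 4-fluorophenyl member by +18.9 kcal/mol and that of the hydrogen member by +17.0 kcal/mol; the difference between the two changes by 1.9 kcal/mol, from +0.2 kcal/mol to -1.7 kcal/mol.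

Within the class (38 counted pairs from 30 reactions), one reaction energy shifts by 18.7 kcal/mol and a pair's difference by 0.7 kcal/mol (median sizes); in eight pairs out of ten the difference changes by 1.4 kcal/mol at most; ranking is possible in electronic energy for 27 pairs: in free energy the ranking comes out the same in 24, opposite in 1, too close to call in 2; this pair is one of the pairs counted for the class.

Given a further pair from this class, the difference in electronic energy serves as the estimate in free energy, to within 1.4 kcal/mol eight times out of ten; the ranking is kept in 24 of 27 ranked pairs; single reaction energies are shifted at least twice as much, 18.7 kcal/mol against 0.7 kcal/mol in the median; the accuracy of the harmonic treatment is not what these counts test.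

For this pair the rule is off by 1.9 kcal/mol, a miss outside the 1.4 kcal/mol that covers eight pairs in ten; and a ranking is possible in free energy (the hydrogen member lower) but not in electronic energy.

How often such an estimate holds was counted on some computed cases of the class; for further cases it may hold less often.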